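How does this amide come apart, which bonds go when, and how high is the top of the path?

Let us start with what is drawn: `C[N:9]([CH:1]=O)[CH:4](C)C>>C[CH2:4]C.C[N:9]=[C:1]=O`. N9 carries a methyl group, the formyl carbon C1 and the isopropyl carbon C4. C1 holds H1 and a doubly bonded oxygen atom, and C4 holds two methyl groups. Reading across the arrow, H1 leaves C1 for C4. So C4-H1 forms, C1-H1 breaks, C4-N9 breaks and N9-C1 rises to a double bond. At the transition state the reacting atoms C1, N9, C4 and H1 form a ring of four atoms.

Here is what one would expect from the structures alone. The forecaster reasoned that secondary C4 would stabilise a developing positive charge as N9 departs. The forecaster expected C4-N9 to lengthen first. H1 should then cross from C1 to C4 as a hydride at a later point on the same path. The forecaster assumed that no intermediate-like plateau would appear, and it expected one stage through one transition state. The forecaster judged the overall step to be endothermic, so the transition state should lie late. The forecaster reasoned from the ring of four atoms when it fixed its estimate of the barrier.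

Now let us walk the path as the calculation traces it. For the energies on this walk, barriers are counted from the minimum at the reactant end of the path; unless something else is named they are given in electronic energy, in the gas phase, at B3LYP-D3(BJ)/def2-SVP. For the bonds, the charges are IAO charges and the bond orders are of Wiberg's kind, in the IAO basis.

Take C4-N9 and the two bonds to H1: at 25% of the stretch of the path in which the bonds change the electronic energy at B3LYP-D3(BJ)/def2-SVP in the gas phase is 63.7 kcal/mol above the minimum at the reactant end of the path, with C4-H1 at 2.55 Å (bond order 0.00), C1-H1 at 1.11 Å (0.89), C4-N9 at 2.15 Å (0.60).

Where does the transition state lie? The transition state lies at 68% of the stretch of the path in which the bonds change. The blind forecast that the transition state would be late does not hold: judged by how far the bond changes have come at the transition state, 35% on average (under 40% early, over 60% late), the transition state is early; the per cent of the stretch says where it lies on the way, which is another measure. Among the bonds there, C4-N9 is further along than C4-H1 at the transition state.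

How high is the transition state? The calculation gives an 89.7 kcal/mol barrier in electronic energy above the minimum at the reactant end of the path at ωB97M-V/def2-TZVP//B3LYP-D3(BJ)/def2-SVP in the gas phase, and beside it stands an 85.6 kcal/mol barrier in electronic energy above the minimum at the reactant end of the path at B3LYP-D3(BJ)/def2-SVP in the gas phase. The blind forecast of 68.0 kcal/mol for the barrier in electronic energy above the minimum at the reactant end of the path at B3LYP-D3(BJ)/def2-SVP in the gas phase lies 17.6 kcal/mol under the calculated value.

Do the bonds change together or one after the other? The blind forecast that C4-N9 would change before C4-H1 along the path holds: along the path C4-H1 lags behind C4-N9. C4-N9 reaches half of its change at 41% of the stretch of the path in which the bonds change, and C4-H1 reaches half of its change at 80% of that stretch. As for the form of the whole path, the blind forecast that the path would run in one stage holds: along the path the bonds change in one stage.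

Now look again at C4-H1, C1-H1 and C4-N9: at 75% of the stretch of the path in which the bonds change the electronic energy at B3LYP-D3(BJ)/def2-SVP in the gas phase is 82.8 kcal/mol above the minimum at the reactant end of the path, with C4-H1 at 1.63 Å (bond order 0.29), C1-H1 at 1.22 Å (0.60), C4-N9 at 2.61 Å (0.11).

At 75% of that stretch the path is not yet at its end: the energy there lies 74.2 kcal/mol above the minimum at the product end of the path. The step has a reaction energy in electronic energy between the minima at the two ends of the path at B3LYP-D3(BJ)/def2-SVP in the gas phase that comes to 8.6 kcal/mol.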